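A: The forecaster saw `n1c2n([c:2]([CH:3]=[CH2:5])nc2c(N)nc1)[C@H]1[C@H](O)[C@H](O)[C@H](O1)CO.[C:6](C)(C)C>>[C:6](C)(C)(C)[CH2:5][CH:3][c:2]1nc2c(ncnc2N)n1[C@H]1[C@@H]([C@@H]([C@@H](CO)O1)O)O` and thought of a radical attacking C5, the unsubstituted end of the alkene.

B: The step is an attack of a carbon radical on the methylene carbon of a vinyl arene. Where would the unpaired electron go?

A: The forecaster expected it on C3, spread into the purine ring through C2, much as in a benzylic radical.

B: And the polar side of the attack?

A: The forecaster judged the tert-butyl radical strongly nucleophilic, and it thought that the purine C2 position would act as a mild electron acceptor. Polar effects should help the addition somewhat.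

B: What did that say about the forming bond?

A: The forecaster expected a clearly exothermic step, with a sigma bond replacing a pi bond and conjugation gained. That should give an early transition state with a long forming bond.

B: And the height of the barrier?

A: The forecaster assumed a small intrinsic barrier for additions of this kind. It reasoned that dispersion contacts would hold the tert-butyl radical against the flat purine ring or the sugar before reaction. Some of that attraction should be given up at the approach to the vinyl terminus, and the forecaster concluded that this cost would add to the barrier.

B: Now to the calculation. What stands behind its numbers?

A: The structures and energies were taken from OrbMol v2, a neural network potential. The zero is the complex of the two partners, in gas-phase electronic energy.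

B: Begin with the forming bond.

A: The computed structure has a C5-C6 length of 2.41 Å at the transition state. The guess of 2.35 Å for C5-C6 came out 0.06 Å too short. Next comes C5-C6 measuring 1.55 Å at the product end of the path.

B: And the alkene bond?

A: C5-C3 becomes a single bond in the drawn product. The computed structures show C5-C3 at 1.33 Å at the start of the path, C5-C3 measuring 1.35 Å at the transition state and C5-C3 measuring 1.49 Å at the product end of the path.

B: What about C3-C2, on the ring side?

A: Here the computation finds C3-C2 at 1.46 Å at the path's start, C3-C2 measuring 1.45 Å at the saddle and C3-C2 measuring 1.39 Å at the product end of the path.

B: What about the energy of the step as a whole?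

A: The step comes with a reaction energy of -27.9 kcal/mol from one end of the path to the other.

B: And the climb?

A: The addition faces a barrier of 6.1 kcal/mol. The blind guess of 6.5 kcal/mol for the barrier came out 0.4 kcal/mol too high. The start is one located arrangement of the partners, in one conformer, which need not be the lowest. The potential imitates ωB97M-V/def2-TZVPD.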